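`F[C:9]1=[CH:5][C@@H:8](c2ccccc2)[N:4]=[N:1][CH2:2]1`

The bonds to watch carry atom labels, C8-N4 and C2-N1 among them: `F[C:9]1=[CH:5][C@@H:8](c2ccccc2)[N:4]=[N:1][CH2:2]1>>F[C:9](/[CH:5]=[CH:8]/c1ccccc1)=[CH2:2].[N:4]#[N:1]`. As drawn, from left to right, this step is a retro-Diels-Alder loss of dinitrogen from a 3,6-dihydropyridazine to a diene. On the left stands one molecule, a six-membered ring of four carbons and two nitrogens, drawn with a double bond between N1 and N4 and another between C5 and C9. On the right stand two molecules: an open-chain diene and dinitrogen, which holds N1 and N4. C8-N4 breaks. C2-N1 breaks. With these two bonds gone, the nitrogens are out of the ring and the four carbons form an open chain running C2, C9, C5, C8. No bond forms here between atoms that were apart on the left; what is new on the right is a change of order between neighbours. C8-C5 rises to a double bond, and C9-C2 rises to a double bond. C5-C9 drops to a single bond. N1-N4 rises to a triple bond. C9 bears the fluorine, and C2 is a methylene carbon on both sides. C8 bears the phenyl group and is a stereocentre in the ring. The diene has no stereocentre, and its C5-C8 double bond is drawn trans, with the phenyl group opposite C9. The geometries, the harmonic frequencies and the energies all come from one level, B3LYP-D3(BJ)/def2-SVP in the gas phase; a reaction energy here is the product side's energy less the reactant side's, taken between the separate, relaxed molecules of the two sides; in this class one molecule becomes two; each species counts as an ideal gas at 1 atm, 298.15 K. The electronic reaction energy of this step, -39.9 kcal/mol, becomes -54.7 kcal/mol in free energy: the correction amounts to -14.8 kcal/mol. The entropy term alone comes to -12.5 kcal/mol: two molecules move and turn freely where one did, and what was vibration is now free motion; the rest of the correction, -2.3 kcal/mol, is zero-point energy and thermal enthalpy. Class aside, over 8,144 computed steps in which one molecule becomes two, none larger than 24 non-hydrogen atoms, -15.1 kcal/mol is the median correction, and from -17.1 kcal/mol to -13.3 kcal/mol lie four in five; a step of an unknown class can go by this: take 15.1 kcal/mol off its electronic reaction energy, give or take 2.0 kcal/mol. That margin comes from the steps counted, most of which lose a small molecule, and does not hold for every class: many steps that split a molecule take off about 18 kcal/mol. Narrowed to this class (345 counted steps) the median correction is -14.8 kcal/mol and four in five fall between -15.4 kcal/mol and -14.1 kcal/mol; this step lies inside that range. For a further step of the class: take 14.8 kcal/mol off its electronic reaction energy to obtain the one in free energy; margin 0.7 kcal/mol, that range's farthest reach from its median; the margins told here describe the correction's spread, not the reaction energy's accuracy. For this step the coarser estimate is -55.0 kcal/mol, the computed value -54.7 kcal/mol: 0.3 kcal/mol away, inside the coarser rule's margin of 2.0 kcal/mol. With the class's median, -39.9 kcal/mol less 14.8 kcal/mol, the estimate for this step, -54.7 kcal/mol, meets the computed value to the tenth; the nearer estimate is the class's.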